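The group that varies in this series sits on a terminus of the diene. In `[CH2:5]=[CH:6]/[CH:9]=[CH:7]/C` that terminus, C7, carries a methyl group, in `[CH2:5]=[CH:6]/[CH:9]=[CH:7]/C(C)=O` an acetyl group, in `[CH2:5]=[CH:6]/[CH:9]=[CH:7]/OC` a methoxy group and in `[CH2:5]=[CH:6]/[CH:9]=[CH:7]/OC(C)=O` an acetoxy group. The other terminus, C5, is a bare methylene end, and C6 and C9 between them bear hydrogen alone. The partner in all four reactions is `C=C[CH:2]=[O:3]`, whose carbonyl carbon C2 carries a vinyl group and one hydrogen, and whose carbonyl oxygen O3 carries nothing further.

Written for the methyl member, the reaction is `C/[CH:7]=[CH:9]/[CH:6]=[CH2:5].C=C[CH:2]=[O:3]>>C=C[C@H:2]1[CH2:5][CH:6]=[CH:9][C@H:7](C)[O:3]1`. The two new bonds are C5-C2 and C7-O3, and the reacting atoms C5, C6, C9, C7, O3 and C2 make up a ring of six atoms at the transition state. Within that ring, C2-O3, C5-C6 and C9-C7 each drop to a single bond, while C6-C9 rises to a double bond. Each product is a six-membered ring holding one oxygen, O3, with C2 keeping its vinyl group and C7 keeping the varied group.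

The varied group is therefore attached directly to a reacting atom, the one that receives O3. Two classes can be read off the drawings. In the methyl and the acetyl member a carbon of the group is bonded to C7. In the methoxy and the acetoxy member an oxygen of the group is bonded to C7, and in their products C7 bears two oxygen atoms, O3 and that of the group. A second grouping cuts across the first: the acetyl and the acetoxy member both contain a carbonyl group, attached straight to C7 in the acetyl member and separated from C7 by one oxygen in the acetoxy member.

From the structures alone, the barrier should fall as the diene becomes richer in electrons. The forecaster reasoned that the aldehyde carbonyl would be an electron-poor partner. A donor on C7 should push electron density to C5 and should stabilise the positive charge expected at C7 as the oxygen approaches. A withdrawing group would do the opposite on both counts. The forecaster judged that the methoxy group would be the strongest donor and would give the lowest barrier. The forecaster reasoned that the lone pair of the acetoxy group would be shared with its ester carbonyl, which would place this member second. The methyl group was expected to donate weakly and to come third. The acetyl group was expected to withdraw electrons from the diene and to give the highest barrier of the four.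

The barriers themselves come from the calculation. Unless something else is named, an energy here is an electronic energy at ωB97M-V/def2-TZVP on geometries from B3LYP-D3(BJ)/def2-SVP in the gas phase, and a barrier is counted from the separated molecules. The members are compared by their exo transition states, and the endo ones are left out. The blind forecast that the barriers would rise in the order the methoxy member, the acetoxy member, the methyl member and the acetyl member holds as far as the calculation tells them apart: in rising order of the barrier in electronic energy above the separated molecules at ωB97M-V/def2-TZVP//B3LYP-D3(BJ)/def2-SVP in the gas phase: the acetoxy member, 21.9 kcal/mol, and the methoxy member, 22.1 kcal/mol, about the same; the methyl member, 25.1 kcal/mol; the acetyl member, 28.4 kcal/mol. Between them the four members cover a range of 6.5 kcal/mol between the lowest and the highest value of the barrier in electronic energy above the separated molecules at ωB97M-V/def2-TZVP//B3LYP-D3(BJ)/def2-SVP in the gas phase in the series. The functional of the geometry step gives, for the same four reactions, a range of 7.3 kcal/mol between the lowest and the highest value of the barrier in electronic energy above the separated molecules at B3LYP-D3(BJ)/def2-SVP in the gas phase in the series.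

What else changes from member to member? The energy of the whole reaction is one candidate. In rising order of the reaction energy in electronic energy between the separate, relaxed molecules of the two sides at ωB97M-V/def2-TZVP//B3LYP-D3(BJ)/def2-SVP in the gas phase: the acetoxy member, -29.9 kcal/mol; the methoxy member, -28.2 kcal/mol; the methyl member, -24.4 kcal/mol; the acetyl member, -22.3 kcal/mol. Does the reaction energy go along with the barrier here? Among the four members, in every pair that differs in both, the lower barrier in electronic energy above the separated molecules at ωB97M-V/def2-TZVP//B3LYP-D3(BJ)/def2-SVP in the gas phase goes with the lower reaction energy between the separate, relaxed molecules of the two sides. The next quantity is the C5-C2 distance at the transition state. In rising order of the length of C5-C2 at the transition state: the acetyl member, 2.01 Å, and the methoxy member, 2.01 Å, about the same; the methyl member, 2.07 Å; the acetoxy member, 2.12 Å. Does the C5-C2 distance at the transition state go along with the barrier? Among the four members, in three of the four pairs that differ in both, the lower barrier in electronic energy above the separated molecules at ωB97M-V/def2-TZVP//B3LYP-D3(BJ)/def2-SVP in the gas phase goes with the longer C5-C2 distance at the transition state, in the other one with the shorter; in one further pair the barrier differs though that distance does not. The other new bond, C7-O3, has its own set of distances. In rising order of the length of C7-O3 at the transition state: the acetoxy member, 1.95 Å; the methyl member, 1.99 Å, and the acetyl member, 2.01 Å, about the same; the methoxy member, 2.05 Å. Does the C7-O3 distance go along with the barrier? Among the four members, in two of the four pairs that differ in both, the lower barrier in electronic energy above the separated molecules at ωB97M-V/def2-TZVP//B3LYP-D3(BJ)/def2-SVP in the gas phase goes with the shorter C7-O3 distance at the transition state, in the other two with the longer: the two do not go one way together; in one further pair the barrier differs though that distance does not.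

By bond order is meant the Wiberg bond order in the IAO basis, at B3LYP-D3(BJ)/def2-SVP. On that scale, for the two members joined to C7 through carbon, C5-C2 has covered 47% of the way to its product bond order at the transition state of the methyl member, and C5-C2 has covered 50% of the way to its product bond order at the transition state of the acetyl member. For the two members joined to C7 through oxygen, C5-C2 has covered 50% of the way to its product bond order at the transition state of the methoxy member, and C5-C2 has covered 44% of the way to its product bond order at the transition state of the acetoxy member. In rising order of the share of its change in bond order that C7-O3 has made at the transition state: the methoxy member, 31%; the acetoxy member, 39%, and the acetyl member, 39%, and the methyl member, 39%, about the same. C5-C2 is further along than C7-O3 at the transition state of the methoxy member. The transition state is central in all four members.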